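`Br[C:6]#[N+:8][O-:5].C[C@H](Br)[CH:2]=[O:9]`

Bromine sits directly on C6 of the nitrile oxide `Br[C:6]#[N+:8][O-:5]`, where C6 is triply bonded to N8 and N8 bears O5; N8 carries the formal positive charge and O5 the formal negative one. Its partner `C[C@H](Br)[CH:2]=[O:9]` is an aldehyde: C2 holds a hydrogen, a double bond to O9, and a neighbouring stereocentre with a methyl group, a hydrogen and a bromine. The product as drawn is `C[C@H](Br)[C@@H:2]1[O:5][N:8]=[C:6](Br)[O:9]1`.

As drawn, from left to right, this step is a 1,3-dipolar cycloaddition of a nitrile oxide to a carbonyl group.

Which bonds are new on the product side? Two bonds form, C6-O9 and O5-C2. O9-C2 drops to a single bond, and C6-N8 is drawn as a double bond on the product side.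

What does the product ring look like? C2, O5, N8, C6 and O9 make up a five-membered ring with no formal charges. C6 lies between N8 and O9, and C2 between O5 and O9. C2 is itself a stereocentre, bearing a hydrogen, O5, O9 and the carbon with the methyl group.

The two levels differ in how the energy is computed, not in the structures: the geometries are those of B3LYP-D3(BJ)/def2-SVP; reaction energies are differences between the separate, relaxed molecules of the two sides; the energies are electronic, in the gas phase. This step's reaction energy reads -43.1 kcal/mol at M06-2X/def2-TZVP and -45.6 kcal/mol at ωB97M-V/def2-TZVP; the shift is -2.5 kcal/mol. For this class (73 counted steps), the shift has a median of -2.1 kcal/mol, eight of ten from -2.7 kcal/mol to -1.2 kcal/mol; this step, one of those counted, lies inside that span. Given a further step of the class, the class's rule gives that step's reaction energy at ωB97M-V/def2-TZVP as the one at M06-2X/def2-TZVP less 2.1 kcal/mol, with a margin of 0.9 kcal/mol, that span's farthest reach from its median; what the margin covers is the shift's spread among the counted steps, not the error of either level. Applied to this step, the rule turns -43.1 kcal/mol into -45.2 kcal/mol (less 2.1 kcal/mol), where ωB97M-V/def2-TZVP gives -45.6 kcal/mol, a gap of 0.4 kcal/mol, inside the margin.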